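`[CoH:1]<-1(<-[C-]#[O+])(<-[C-:2]#[O+])(<-[CH2:6]=[CH:3]1CN(c1ccccn1)OCc1ccc(cc1)OC)<-[P:4](c1ccccc1)(c1ccccc1)c1ccccc1`

On both sides of the step the chain on C3 ends in the same nitrogen, which carries a pyridyl ring and a para-methoxybenzyloxy group, and neither of those groups takes any part in the change. The same metal, Co1, also remains at the centre of the drawing throughout.

`[CoH:1]<-1(<-[C-]#[O+])(<-[C-:2]#[O+])(<-[CH2:6]=[CH:3]1CN(c1ccccn1)OCc1ccc(cc1)OC)<-[P:4](c1ccccc1)(c1ccccc1)c1ccccc1>>[Co:1](<-[P:4](c1ccccc1)(c1ccccc1)c1ccccc1)([C@@H:3]([CH3:6])CN(c1ccccn1)OCc1ccc(OC)cc1)(<-[C-:2]#[O+])<-[C-]#[O+]`

Both geometries and energies come from the neural network potential OrbMol v2; OrbMol v2 imitates ωB97M-V/def2-TZVPD, and a small network trained at this level on like steps corrected both geometries and energies. An arrow in the drawing marks a ligand atom that lends electrons to the metal, and neighbouring carbons with arrows are held side-on as one unit. As drawn, the step is an insertion of an alkene into a cobalt-hydrogen bond that gives the branched alkyl. The ligands of Co1 at the start include triphenylphosphine and two carbon monoxide ligands. Beside these, Co1 carries the hydrogen H1 and holds the alkene C3-C6 side-on, with the chain attached at C3 and C6 as the terminal carbon. C6-H1 forms while Co1-H1 and Co1-C6 turn into an agostic contact. In the drawing of the end form, C3 is bonded to Co1 and to the chain, and C6 has become a methyl group. This is one step of the cycle, from a complex taken as formed.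

The drawing leaves several matters open, and each can be put as a question. How is the alkene placed before anything happens? At the start the alkene is already lined up with the bond from Co1 to H1. Which ligand keeps company with H1 across the step? At the start P4 stands beside H1 on Co1, and at the end it still stands beside H1. Has Co1 let go of H1 and C6 entirely by the end? It is not drawn, but at the end H1 and C6 are still held by Co1, an agostic contact. How many ligand arrangements entered the calculation? One arrangement of the ligands was computed. Which spin state was assigned? The complex was computed as a singlet throughout. Was any further site of the molecule examined? No other reactive group of the molecule was tried.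

The lengths follow the hydrogen first. Co1-H1 runs from 1.48 Å through 1.50 Å at the transition state to 1.71 Å. At the saddle point C6-H1 is 1.62 Å, in the product form 1.17 Å. The metal stays bonded to the terminal carbon through all three points. In the reactant form Co1-C6 is 2.20 Å, at the transition state 2.12 Å, in the product form 2.18 Å. The alkene carbons and the new cobalt-carbon bond come next. C3-C6 passes from 1.36 Å through 1.40 Å at the saddle point to 1.49 Å. Co1-C3 is 2.09 Å at the saddle and 1.96 Å in the product form. The ligands that stay on Co1 also respond. In the reactant form Co1-P4 is 2.17 Å, at the saddle point 2.20 Å, in the product form 2.26 Å. At the transition state Co1-C2 comes to 1.75 Å; it is 1.77 Å in the reactant form and 1.72 Å in the product form.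

What does the passage from one minimum to the next cost? Numbers mean gas-phase electronic energy, measured from the first minimum. The insertion crosses a 2.4 kcal/mol barrier. One starting conformer stands behind the barrier. The product form faces a barrier of 6.9 kcal/mol for the way back. Counted from the start, the final form is 4.5 kcal/mol lower. In one direction, forward or back, the barrier is near the error of the method. Zero-point energy is not part of the electronic energies, while a hydrogen moves in this step. The calculation did not choose which carbon ends on cobalt; the drawing set it.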